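Take nothing on trust and start from the drawings: `C[C:11](=O)[OH:6].N[C:13](N)=[N:9]O>>C[C:11](=O)[N:9](O)[C:13](N)(N)[OH:6]` is the first reaction and `C/[N:10]=[N:7]/[NH2:3].NC[CH:2]=[CH2:4]>>[H]/[N:3]=[N:7]/[N:10](C)[CH:2](CN)[CH3:4]` is the second reaction.

Begin with the left side of the first drawing and check every atom. `C[C:11](=O)[OH:6]` is a carboxylic acid: the carbonyl carbon C11 bears a methyl group, a doubly bonded oxygen and the hydroxy oxygen O6. Its partner `N[C:13](N)=[N:9]O` is built around one carbon, C13, which bears two amino groups and a double bond to N9, and N9 in turn carries a hydroxy group of its own. The right side, `C[C:11](=O)[N:9](O)[C:13](N)(N)[OH:6]`, is one molecule, and comparing it with the left side atom by atom leaves four bonds to name.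

C11-N9 forms: the acid carbon is now tied to the nitrogen of its partner. O6-C13 forms: the hydroxy oxygen of the acid is now tied to the central carbon of the partner. C11-O6 breaks, and the acid carbon parts with that same oxygen. C13-N9 drops to a single bond, the one double bond of the partner gone.

That makes two bonds that form, one that breaks and one double bond that becomes single. All four run between heavy atoms. Every hydrogen on the left reappears on the right at the atom where it started: the acid's hydroxy hydrogen stays on O6, the hydroxy hydrogen on the oxygen attached to N9 stays there, and the amino groups keep theirs.

What is there at the end that was not there at the start? C11 is still a carbonyl carbon with its methyl group, but its single bond to O6 has given way to one to N9. C13 now carries four single bonds, to two amino groups, to N9 and to O6, and O6 is a hydroxy group on a new carbon. N9 bridges the two carbons and keeps its hydroxy group. The reacting atoms C11, O6, C13 and N9 form a ring of four atoms at the transition state.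

Each barrier is counted from the separated molecules; all stand at ωB97M-V/def2-TZVP on geometries from B3LYP-D3(BJ)/def2-SVP in the gas phase. Temperature 298.15 K; zero-point and thermal terms from a frequency calculation at B3LYP-D3(BJ)/def2-SVP. For the first reaction, in kcal/mol: 38.5 in electronic energy, 38.8 with zero-point energy, 37.8 as an enthalpy, 52.4 as a free energy (harmonic, 1 atm), 50.5 as a free energy (low modes after Grimme, 1 M).

The second drawing gets the same audit, with different molecules. `C/[N:10]=[N:7]/[NH2:3]` is a chain of three nitrogens: N10 bears a methyl group and is doubly bonded to N7, and N7 is singly bonded to N3, an amino nitrogen with two hydrogens, one of them H3. `NC[CH:2]=[CH2:4]` is an alkene whose terminal methylene carbon C4 is doubly bonded to C2, and C2 bears an aminomethyl group. The right side, `[H]/[N:3]=[N:7]/[N:10](C)[CH:2](CN)[CH3:4]`, is again one molecule.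

C2-N10 forms, tying the methylated end of the chain to the inner alkene carbon. C4-H3 forms, and the methylene end becomes a methyl group. N3-H3 breaks, and N3 keeps one hydrogen. C2-C4 drops to a single bond. N7-N10 drops to a single bond and N3-N7 rises to a double bond, which moves the double bond of the chain one place along.

Two bonds form, one breaks and three change order. Hydrogen H3 has travelled from nitrogen to carbon, and the alkene is gone. At the end N10 carries the methyl group, N7 and C2, while C2 carries the aminomethyl group, whose amino group has stayed out of it all. The reacting atoms N3, H3, C4, C2, N10 and N7 form a ring of six atoms at the transition state.

The second reaction's barrier in kcal/mol: electronic energy 33.9; with zero-point energy 33.2; enthalpy 32.1; free energy (harmonic, 1 atm) 46.1; free energy (low modes after Grimme, 1 M) 44.4.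

Both drawings begin with a pair of partners left of the arrow, and a careful reader wants the reference for the pair pinned down. Moving the standard state from 1 atm to 1 M lowers both free-energy barriers by 1.9 kcal/mol at 298.15 K (RT ln 24.46): in each reaction two molecules become one saddle point. What is left of the last step once the standard state is set aside, 0.0 in the first reaction and +0.2 kcal/mol in the second, is the low modes' treatment after Grimme.

Back at the drawings, the tally of bonds is where the two reactions are alike: in each, two bonds form and one breaks. In each, both new bonds run between the two partners, and the bond that breaks lies inside one partner: the acid in the first reaction, the nitrogen chain in the second reaction. Each product gains a new carbon-nitrogen bond. Neither drawing carries a formal charge on any atom. Four bonds change in the first reaction and six in the second reaction, and the reacting atoms form a ring of four atoms in the first reaction and of six in the second reaction at the transition state. The atom that moves between partners is an oxygen in the first reaction and a hydrogen in the second reaction. The first reaction consumes its one carbon-nitrogen double bond and keeps its carbonyl group; the second reaction consumes its alkene and keeps a nitrogen-nitrogen double bond, moved along the chain. The groups differ throughout, from the acid and the amino groups on one side to the methylated chain and the aminomethyl side chain on the other.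

Now the pair side by side, the acid with its partner beside the nitrogen chain with its alkene: one or more of the bonds that form or break in the second reaction end at a hydrogen atom, in the first reaction none does; both start from two molecules and end as one; the two are paired because their electronic barriers lie within 5.0 kcal/mol, their heavy atoms within three, they share no molecule and are not of one class.

In electronic energy the first reaction's barrier is the higher by 4.6 kcal/mol, in free energy (low modes after Grimme, 1 M) by 6.1 kcal/mol: the gap has grown by 1.5 kcal/mol. Zero-point energy changes the first reaction's barrier less the second's by +1.0, the step to enthalpy by +0.1, the step to free energy by +0.6 and the last step by -0.2 kcal/mol: +1.5 kcal/mol in all, from +4.6 kcal/mol in electronic energy to +6.1 kcal/mol in free energy (low modes after Grimme, 1 M); a plus raises the first reaction's barrier against the second's. The largest of the four parts is that of zero-point energy; among pairs of this kind (a hydrogen at the changing bonds in one reaction alone; both from two molecules to one) drawn as this one is, computed alike, in which one step leads at all, it is that step in 57 of every 100. Zero-point energy shifts the second reaction's barrier by -0.7 and the first reaction's by +0.3 kcal/mol; 1.0 kcal/mol lies between the two steps, and the lower one is the second reaction's.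

N3-H3 is the bond that breaks in the second reaction, and it sits on the amino nitrogen at the end of the chain opposite the methyl group. The first reaction has nine modes above 2,500 cm-1 in the two separate molecules and nine at the saddle point; the second has twelve and eleven; in both the first count equals the number of bonds to hydrogen atoms; in the second reaction one bond to hydrogen breaks, N3-H3, and one such mode is missing at the saddle point; in the first reaction none breaks and none is missing. Stretches of bonds to hydrogen on one side, everything else on the other: the modes above 2,500 cm-1 move the first reaction's barrier by -0.7 and the second's by -5.3 kcal/mol: the second reaction's part is the lower by 4.6 kcal/mol; all other modes together move the first's by +1.0 and the second's by +4.6 kcal/mol. For the acid and the nitrogen chain, the pair drawn here, the zero-point step is the lower where a hydrogen is among the atoms whose bonds form or break, as in 67 of 100 pairs of this kind; here every pair of the kind is counted, whichever step leads, and only the two zero-point steps are compared. Stretches of bonds to hydrogen make up the modes above 2,500 cm-1; the second reaction's saddle point has one such stretch fewer than the two separate molecules, that of the bond to hydrogen that breaks, and that stretch's zero-point energy comes off the barrier; of the 4.6 kcal/mol that the modes above 2,500 cm-1 put between the two zero-point steps, all other modes together take back 3.6 kcal/mol.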